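The 4-fluorophenyl member: `C[C:4](C)(c1ccc(F)cc1)[c:5]1[n:3][o:7][c:9](=O)[o:8]1>>C[C:4](C)(c1ccc(F)cc1)[N:3]=[C:5]=[O:8].O=[C:9]=[O:7]`. The dimethoxymethyl member: `COC(OC)[C:4](C)(C)[c:5]1[n:3][o:7][c:9](=O)[o:8]1>>COC(OC)[C:4](C)(C)[N:3]=[C:5]=[O:8].O=[C:9]=[O:7]`. One class holds both reactions shown: taken from left to right as drawn, either one is a loss of carbon dioxide from a dioxazolone to an isocyanate (the Lossen type).

Single change between the two: the 4-fluorophenyl member carries a 4-fluorophenyl ring on C4, and the dimethoxymethyl member carries a dimethoxymethyl group there. Note to self, the bond changes are the same in both members, so I write them once. Left-hand side: one molecule, a five-membered ring of C5, N3, O7, C9 and O8, with a carbonyl oxygen outside the ring on C9 and with C4 bonded to C5. Right-hand side: two molecules. One is the isocyanate, with the chain C4, N3, C5, O8; the other is carbon dioxide, made of C9, O7 and the carbonyl oxygen. New on the right: C4-N3 forms. Gone from the left: C4-C5, N3-O7 and C9-O8 break, and the five-membered ring goes with them. C5-O8 rises to a double bond, and O7-C9 rises to a double bond. Now the group. On each side it sits directly on C4, one of the atoms whose bonds change. In the 4-fluorophenyl member a ring carbon is the atom bonded to C4, with the fluorine para to that carbon. In the dimethoxymethyl member the atom bonded to C4 is the carbon that bears the two methoxy groups.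

What is compared throughout is the electronic reaction energy in the gas phase; lower means further towards the negative; at 1.0 kcal/mol or less apart, two reaction energies are too close to call; right-hand side less left-hand side, taken between the separate, relaxed molecules of the two sides: that is either member's reaction energy; at neither level is a structure relaxed again: reactants and products stand as optimised at B3LYP-D3(BJ)/def2-SVP. At M06-2X/def2-TZVP, -40.0 kcal/mol is computed as the reaction energy of the 4-fluorophenyl member, -41.1 kcal/mol as that of the dimethoxymethyl member: a difference of 1.1 kcal/mol, and the dimethoxymethyl member lies lower. The 4-fluorophenyl member has a reaction energy of -38.5 kcal/mol at ωB97M-V/def2-TZVP, the dimethoxymethyl member one of -39.4 kcal/mol: a difference of 0.9 kcal/mol, too close to call. The dimethoxymethyl member's reaction energy less the 4-fluorophenyl member's equals the energy of an exchange on paper, in which the dimethoxymethyl member's reaction runs forwards and the 4-fluorophenyl member's backwards. From M06-2X/def2-TZVP to ωB97M-V/def2-TZVP, +1.5 kcal/mol is the shift of the 4-fluorophenyl member's reaction energy and +1.7 kcal/mol that of the dimethoxymethyl member's; that takes the difference from -1.1 kcal/mol to -0.9 kcal/mol: a change of 0.2 kcal/mol. Within the class (269 counted pairs from 190 reactions), a reaction energy shifts by 1.6 kcal/mol in the median, a difference by 0.1 kcal/mol (sizes only); eight in ten differences change by 0.3 kcal/mol at most; a lower member can be named at M06-2X/def2-TZVP in 112 pairs: at ωB97M-V/def2-TZVP the same member is lower in 106, the other in none, and the call is too close in 6; that count includes this pair. For a pair of the class that was not counted, the difference at M06-2X/def2-TZVP serves as the estimate at ωB97M-V/def2-TZVP, to within 0.3 kcal/mol eight times out of ten; the ranking is kept in 106 of 112 ranked pairs; the 0.1 kcal/mol of a difference compares with 1.6 kcal/mol for a reaction energy on its own: at least double; what is measured is the change of level, not the error of either level. Held against that rule, this pair's difference changes by 0.2 kcal/mol, within the rule's 0.3 kcal/mol; the ranking that can be given at M06-2X/def2-TZVP, with the dimethoxymethyl member lower, is too close to call at ωB97M-V/def2-TZVP.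

How often such an estimate holds was counted on some computed cases of the class; for further cases it may hold less often.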